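Start with the drawing of `O[C:5]1=[CH:2][NH:6][CH2:4][CH2:7]1`. It is a five-membered ring with one nitrogen, N6, which carries a hydrogen. C5 bears the hydroxyl group and is double-bonded to C2, and C2 is attached to N6. The other two ring members are methylene groups: C4 sits on N6, and C7 sits on C5. These two methylenes are joined to each other, and that link is the one that matters here.

In the product `O[C:5](/[CH:2]=[NH+:6]\[CH2-:4])=[CH2:7]` the ring is gone. C4-C7 breaks, and nothing new forms in exchange, so the chain simply opens. C7-C5 rises to a double bond, which leaves C7 as a terminal methylene end next to the hydroxyl carbon. C5-C2 drops to a single bond. C4 stays on N6 and is drawn with a negative formal charge, while N6 is drawn with a positive one and a double bond to C2. A neutral ring has turned into an open chain drawn with separated formal charges.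

The saddle point and the minima on both sides were optimised at B3LYP-D3(BJ)/def2-SVP; the remaining levels are single points on those structures. How high is the barrier for cutting one carbon-carbon bond with no new bond in return? What does the open chain cost against the ring? And how does the barrier differ between these levels for this one saddle point?

A word on conventions before any energy: what follows is electronic energy at B3LYP-D3(BJ)/def2-SVP in the gas phase wherever nothing else is named, with each barrier counted from the minimum at the reactant end of the path.

For the barrier, keeping the structures of the saddle point and of the minima on both sides as B3LYP-D3(BJ)/def2-SVP gave them, the barrier in electronic energy above the minimum at the reactant end of the path in the gas phase is 42.2 kcal/mol at B3LYP-D3(BJ)/def2-SVP, 42.5 kcal/mol at B3LYP/def2-SVP and 47.2 kcal/mol at M06-2X/def2-TZVP.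

Now the cost of the open chain. The geometry's own level yields a reaction energy in electronic energy between the minima at the two ends of the path at B3LYP-D3(BJ)/def2-SVP in the gas phase that comes to 28.2 kcal/mol. Leaving out the dispersion term, the computed result is a reaction energy in electronic energy between the minima at the two ends of the path at B3LYP/def2-SVP//B3LYP-D3(BJ)/def2-SVP in the gas phase that comes to 27.9 kcal/mol. The third level returns a reaction energy in electronic energy between the minima at the two ends of the path at M06-2X/def2-TZVP//B3LYP-D3(BJ)/def2-SVP in the gas phase that comes to 33.7 kcal/mol.

That leaves the shifts in the barrier, taken in the same order of levels. To begin, set against B3LYP-D3(BJ)/def2-SVP, B3LYP/def2-SVP//B3LYP-D3(BJ)/def2-SVP moves the barrier, counted from the minimum at the reactant end of the path, by 0.3 kcal/mol, which counts as about the same, both in electronic energy in the gas phase. Then, set against B3LYP-D3(BJ)/def2-SVP, M06-2X/def2-TZVP//B3LYP-D3(BJ)/def2-SVP raises the barrier, counted from the minimum at the reactant end of the path, by 5.0 kcal/mol, both in electronic energy in the gas phase.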